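Notes to self on `ClC=[C:9]=[O:2].O=[C:8]=[CH:3]C(F)(F)F>>O=[C:8]1[O:2]/[C:9](=C/Cl)[C@H:3]1C(F)(F)F`: the bonds to make are C3-C9 and C8-O2, nothing breaks outright, and C3-C8 and C9-O2 each drop to a single bond. As drawn, from left to right, this step is a [2+2] cycloaddition of two ketenes to a 4-alkylidene beta-lactone (the diketene type).

Who is who, atom by atom. The left molecule, `[O:2]=[C:9]=CCl`, is a ketene with chlorine on its terminal carbon, and that carbon also carries one hydrogen. Its central carbon is C9, double-bonded to O2 on one side and to the chlorine-bearing carbon on the other. The right molecule, `O=[C:8]=[CH:3]C(F)(F)F`, is a ketene too. Its central carbon is C8, which holds its own oxygen, and its terminal carbon is C3, which carries one hydrogen and a trifluoromethyl group.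

Now the pairing. C3, the terminal carbon of the trifluoromethyl ketene, bonds to C9, the central carbon of the chlorine-bearing ketene. O2, the oxygen of the chlorine-bearing ketene, bonds to C8, the central carbon of the trifluoromethyl ketene. Note that the two molecules do different jobs: the chlorine-bearing ketene gives up a double bond to oxygen, C9-O2, and the trifluoromethyl ketene gives up a double bond between carbons, C3-C8. Its own oxygen on C8 stays out of the change, and so does the double bond from C9 to the chlorine-bearing carbon.

The product, `O=[C:8]1[O:2]/[C:9](=C/Cl)[C@H:3]1C(F)(F)F`, has a four-membered ring, running C8, O2, C9, C3 and back to C8. C8 is now a lactone carbonyl carbon, with its oxygen outside the ring and O2 as the ring oxygen. C9 is bonded to O2 and C3 in the ring, and its double bond to the chlorine-bearing carbon points out of the ring: that is the alkylidene of the class name, and its geometry is defined as drawn. C3 sits between C8 and C9, with a defined configuration as drawn.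

What the reacting atoms bear: the trifluoromethyl group and a hydrogen sit directly on C3. The chlorine sits one atom out from C9, on the carbon double-bonded to it. C8 bears just its own oxygen, and O2 bears nothing beyond C9.

At B3LYP-D3(BJ)/def2-SVP in the gas phase: electronic energies, counted from the complex of the two partners; a bond's progress is the share made of its change in Wiberg bond order between the path's two ends. The barrier comes to 26.3 kcal/mol, the reaction energy to -26.9 kcal/mol. The saddle point has C3-C9 at 1.87 Å (bond order 0.51) and C8-O2 at 2.26 Å (bond order 0.16). 33%: so far, on the mean, the two forming bonds have come at the saddle point; over 251 steps of the class, computed alike, the median is 33%, and the middle eight tenths run from 26% to 44%: this step lies inside that span. Up to a reaction energy of -30.8 kcal/mol, their median, these steps make up the more downhill half, with saddle points at a median of 28%; the other half at 39%: in this class the bonds have come less far at the saddle points of the more downhill steps; this step is of the less downhill half. Three classes, computed alike and ordered by their median reaction energies, each with that median and, behind it, the median of how far the bonds have come at its saddle points: a 1,3-dipolar cycloaddition of an azomethine imine to an alkene, 120 steps: -37.5 kcal/mol, 31%; this step's class, 251 steps: -30.8 kcal/mol, 33%; a [1,5]-sigmatropic shift of a silyl group around a cyclopentadiene ring, 152 steps: +1.4 kcal/mol, 51%. Of every 100 steps of this step's class 97 have the bond in C3-C9's place further along at the saddle point, 0 the one in C8-O2's place, and in 3 the two are level or no call can be made; in this step C3-C9 is the further along.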